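`C[C:9](C)=[N:5]N[C:8](O)=[O:2]`

The bonds to sort out, by label, are C8-N5, C9-O2, C8-O2 and C9-N5 in `C[C:9](C)=[N:5]N[C:8](O)=[O:2]>>C[C:9]1(C)[O:2][C@:8]2(O)N[N:5]21`. In this step a carbon-nitrogen bond forms, a carbon-oxygen bond forms, a carbon-nitrogen double bond becomes a single bond and a carbon-oxygen double bond becomes a single bond; the steps of its class, steps that start from one molecule, taken from two public data sets and computed anew, all share this pattern of bonds between the same elements. The class takes in which changing bonds share an atom and leaves out all else in a structure; in size the members go up to 8 non-hydrogen atoms.

The reactant is an open chain. C9 carries two methyl groups and a double bond to N5. N5 is joined to an unlabelled nitrogen bearing one hydrogen, and that nitrogen is joined to C8. C8 carries a hydroxyl group and a double bond to O2. C8-N5 forms between atoms that stand two bonds apart in the reactant, through the unlabelled nitrogen. C9-O2 forms between atoms that stand four bonds apart along the chain. C8-O2 drops to a single bond, and C9-N5 drops to a single bond. At the saddle point the reacting atoms C8, O2, C9 and N5 form a ring of four atoms.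

The product is bicyclic: a four-membered ring of C9, O2, C8 and N5 shares the C8-N5 bond with a three-membered ring of C8, N5 and the unlabelled nitrogen. C8 now bears O2, N5, the hydroxyl group and the unlabelled nitrogen, and is drawn as a stereocentre. C9 now bears O2, N5 and its two methyl groups.

Counted from the minimum at the reactant end of the path: electronic energies, gas phase, geometries from B3LYP-D3(BJ)/def2-SVP throughout. 76.6 kcal/mol at B3LYP-D3(BJ)/def2-SVP, 69.8 kcal/mol at ωB97M-V/def2-TZVP: this step's barrier moves by -6.8 kcal/mol between the two. Eight of ten of the 36 steps of its class computed alike show a move between -8.3 kcal/mol and -3.0 kcal/mol, with a median of -4.5 kcal/mol: this step lies inside that span. Take the barrier at B3LYP-D3(BJ)/def2-SVP of a next step computed alike and add the median of its class; the barrier at ωB97M-V/def2-TZVP should lie within 3.8 kcal/mol of that: the sum lay that near in eight of ten or more of the steps counted. With nothing added this step's barriers at B3LYP-D3(BJ)/def2-SVP and at ωB97M-V/def2-TZVP lie 6.8 kcal/mol apart; the sum with the median, 72.1 kcal/mol, is 2.3 kcal/mol off, within the allowance. This step is itself among the 36 steps counted.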